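Which groups sit on the reacting atoms? One partner is the carbene `[Cl:3][C:7][Cl:6]`: its carbon C7 bears two chlorine atoms, Cl3 and Cl6, and nothing else. The other partner is the ester `CCOC(=O)C[C:1]#[CH:2]`, the ethyl ester of a terminal alkyne. C2 is the end of the alkyne and carries one hydrogen. C1 is the inner alkyne carbon and carries a methylene group. That methylene group stands between C1 and the carbonyl carbon of the ester group, so the ester group sits one carbon away from the triple bond, on the side of C1.

What does the product hold? The product is `CCOC(=O)C[C:1]1=[CH:2][C@:7]1([Cl:3])[Cl:6]`. C7 is bonded to both C1 and C2, and these three carbons make up a three-membered ring. The two chlorine atoms stay on C7, the methylene group stays on C1 and the hydrogen stays on C2. The ethyl ester group is drawn the same on both sides of the arrow.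

Which bonds must change? Two bonds form: C7-C2 and C7-C1. C2-C1 drops to a double bond, and that double bond lies inside the ring. No bond is drawn as broken and nothing leaves: every atom of the two partners is found in the product. The carbene carbon has two bonds as drawn in the reactant and four in the product. Its two carbon-chlorine bonds are drawn single on both sides. The two ends of the alkyne differ as drawn, one with the methylene group and one with hydrogen, so the two new bonds are different bonds.

How high is the barrier of this addition?

Energies are electronic, at B3LYP-D3(BJ)/def2-SVP; the barrier is counted from the complex of the two partners; each number in a solvent rests on single points at the gas-phase geometries and is set against the gas phase; 0.5 kcal/mol or less counts as about the same. The calculation gives this addition a barrier of 4.1 kcal/mol in the gas phase.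

In acetonitrile the conductor-like model raises the barrier by 0.2 kcal/mol and SMD lowers it by 0.4 kcal/mol: both count as about the same as in the gas phase. In toluene the conductor-like model raises the barrier by 0.1 kcal/mol and SMD lowers it by 0.4 kcal/mol: both count as about the same as in the gas phase. Between the two solvents in the conductor-like model the barrier differs by 0.1 kcal/mol, which counts as about the same.

The charges are IAO charges. The labelled atoms are the alkyne carbons C1 and C2, the carbene carbon C7 and its chlorine atoms Cl3 and Cl6; at them C7-C2 and C7-C1 form and C2-C1 drops to a double bond. Signs aside, the labelled atoms bear 0.14 e less charge at the transition state than at the reactant end of the path. In every 100 steps computed alike whose labelled atoms bear over 0.10 e less charge, signs aside, at the transition state, acetonitrile in the conductor-like model lowers the barrier in 31, raises it in 34 and leaves it about the same in 35: this step belongs to the 35 with about the same barrier; in SMD acetonitrile leaves this step's barrier about the same.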